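`CC(=O)[C:3]1=[C:4](C)[C@@H:5]2CC[C@H:2]1[C:9]2=[O:7]`

The two structures differ at one position: C3 carries an acetyl group in `CC(=O)[C:3]1=[C:4](C)[C@@H:5]2CC[C@H:2]1[C:9]2=[O:7]` and a propyl group in `CCC[C:3]1=[C:4](C)[C@@H:5]2CC[C@H:2]1[C:9]2=[O:7]`. The rest of the bridged skeleton is the same, with the carbonyl carbon C9 spanning C2 and C5. Each structure loses carbon monoxide, and the step for the acetyl member is `CC(=O)[C:3]1=[C:4](C)[C@@H:5]2CC[C@H:2]1[C:9]2=[O:7]>>CC(=O)[C:3]1=[CH:2]CC[CH:5]=[C:4]1C.[C-:9]#[O+:7]`. C2-C9 and C5-C9 break, C3-C2 and C5-C4 rise to double bonds, C9-O7 rises to a triple bond, and C4-C3 drops to a single bond. The varied group thus stands on a reacting atom, directly beside C2, one end of a breaking bond. C5, the other end, lies beyond C4. Three questions are open. How high is the barrier with each group? What happens at each of the two bonds to C9? Where does the step end?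

For the energies, energies are given in electronic energy at ωB97M-V/def2-TZVP//B3LYP-D3(BJ)/def2-SVP in the gas phase, unless something else is named, and a barrier is counted from the reactant at its lowest located minimum. On this footing, going from the acetyl member to the propyl member raises the barrier in electronic energy above the reactant at its lowest located minimum at ωB97M-V/def2-TZVP//B3LYP-D3(BJ)/def2-SVP in the gas phase by 1.8 kcal/mol, from 38.7 kcal/mol to 40.5 kcal/mol.

The transition states come next, each with its two breaking bonds. C2-C9 stands beside the varied position, and its length is the one to look at here. In the calculation, C2-C9 at the transition state of the acetyl member, 2.04 Å, is shorter than that bond at the transition state of the propyl member, 2.10 Å. At the other end of the bridge, C5-C9 at the transition state of the propyl member, 2.08 Å, is shorter than that bond at the transition state of the acetyl member, 2.20 Å. Within the acetyl member, C2-C9 at the transition state of the acetyl member, 2.04 Å, is shorter than C5-C9, 2.20 Å. Within the propyl member, C5-C9 at the transition state of the propyl member, 2.08 Å, and C2-C9, 2.10 Å, are about the same.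

How far have the two bonds come in terms of bond order? Here the bond orders are of Wiberg's kind, in the IAO basis, at B3LYP-D3(BJ)/def2-SVP. The computed values place the pair as follows: the mean share of their change in bond order that the two breaking bonds have made at the transition state of the acetyl member, 59%, and that at the transition state of the propyl member, 56%, are about the same. Bond by bond, C2-C9 and C5-C9 are about equally far along at the transition state of the propyl member. How evenly do the two bonds change? Here the synchronicity at the transition state of the propyl member, 0.99, is larger than that at the transition state of the acetyl member, 0.91. As for the position along the path, the transition state is central in both members.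

The step ends at the separated ring and carbon monoxide, and for these the reaction energy in electronic energy between the separate, relaxed molecules of the two sides at ωB97M-V/def2-TZVP//B3LYP-D3(BJ)/def2-SVP in the gas phase for the acetyl member, 10.4 kcal/mol, and that for the propyl member, 10.2 kcal/mol, are about the same. The calculation also compares the two barriers at a second level, where the barrier in electronic energy above the reactant at its lowest located minimum at B3LYP-D3(BJ)/def2-SVP in the gas phase for the acetyl member, 35.8 kcal/mol, is lower than that for the propyl member, 37.2 kcal/mol.

Does the barrier go along with a bond length at the transition state?

In this pair the lower barrier in electronic energy above the reactant at its lowest located minimum at ωB97M-V/def2-TZVP//B3LYP-D3(BJ)/def2-SVP in the gas phase goes with the longer C5-C9 distance at the transition state.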